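The ketene `O=[C:6]=[CH:3]Cl` carries a chlorine atom and a hydrogen on its terminal carbon C3, and its central carbon C6 holds the ketene oxygen. The aldehyde `COC([CH:7]=[O:5])OC` has its carbonyl carbon C7 bonded to a hydrogen and to a carbon bearing two methoxy groups, with O5 as the carbonyl oxygen. Across the step C3-C7 forms and C6-O5 forms, while C3-C6 drops to a single bond and C7-O5 drops to a single bond. The product carries a four-membered ring of three carbons and one oxygen.

The forecaster reasoned that the chlorine would make C6 more electrophilic and so lower the barrier. The forecaster thought that the group with the two methoxy substituents would withdraw electron density and make O5 a poorer donor toward C6. It expected this to raise the cost of the approach. The forecaster judged that these opposing effects would roughly offset. For the whole step the forecaster reasoned that two pi bonds would be traded for two sigma bonds in a high-energy ketene, which should release energy. It expected the closing of the four-membered ring to hold that gain back.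

Energies are given in electronic energy at ωB97M-V/def2-TZVP//B3LYP-D3(BJ)/def2-SVP in the gas phase, unless something else is named, and a barrier is counted from the separated molecules. For the climb to the saddle point the calculation finds a barrier of 17.9 kcal/mol in electronic energy above the separated molecules at ωB97M-V/def2-TZVP//B3LYP-D3(BJ)/def2-SVP in the gas phase. The blind forecast of 33.0 kcal/mol for the barrier in electronic energy above the separated molecules at ωB97M-V/def2-TZVP//B3LYP-D3(BJ)/def2-SVP in the gas phase was 15.1 kcal/mol too high. Over the whole step the computed result is a reaction energy of -40.3 kcal/mol in electronic energy between the separate, relaxed molecules of the two sides at ωB97M-V/def2-TZVP//B3LYP-D3(BJ)/def2-SVP in the gas phase. On this energy of the step, the blind forecast of -24.0 kcal/mol for the reaction energy in electronic energy between the separate, relaxed molecules of the two sides at ωB97M-V/def2-TZVP//B3LYP-D3(BJ)/def2-SVP in the gas phase was 16.3 kcal/mol too high.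

A second starting point is the minimum in which the two molecules lie together, and from there the calculation arrives at a barrier of 23.7 kcal/mol in electronic energy above the complex of the two partners at ωB97M-V/def2-TZVP//B3LYP-D3(BJ)/def2-SVP in the gas phase. Counted from the complex of the two partners the barrier in electronic energy at B3LYP-D3(BJ)/def2-SVP in the gas phase is 8.2 kcal/mol higher than counted from the separated molecules. Keep basis-set superposition in mind: with a double-zeta basis, partners that sit close use each other's basis functions, so the complex and the saddle point both come out a few kcal/mol too low relative to the separated molecules.

Next comes the level of theory: on the geometries optimised at B3LYP-D3(BJ)/def2-SVP, the saddle point's and those of the minima on both sides, the barrier in electronic energy above the separated molecules in the gas phase comes to 14.0 kcal/mol at B3LYP-D3(BJ)/def2-SVP, 12.7 kcal/mol at B3LYP-D3(BJ)/6-31G(d), 19.0 kcal/mol at M06-2X/6-311+G(d,p), 12.6 kcal/mol at PBE0-D3(BJ)/def2-SVP and 17.9 kcal/mol at ωB97M-V/def2-TZVP. Set against the geometry's own level, going from B3LYP-D3(BJ)/def2-SVP to B3LYP-D3(BJ)/6-31G(d)//B3LYP-D3(BJ)/def2-SVP, in electronic energy in the gas phase, lowers the barrier, counted from the separated molecules, by 1.3 kcal/mol. In the same comparison, going from B3LYP-D3(BJ)/def2-SVP to PBE0-D3(BJ)/def2-SVP//B3LYP-D3(BJ)/def2-SVP, in electronic energy in the gas phase, lowers the barrier, counted from the separated molecules, by 1.4 kcal/mol, and going from B3LYP-D3(BJ)/def2-SVP to M06-2X/6-311+G(d,p)//B3LYP-D3(BJ)/def2-SVP, in electronic energy in the gas phase, raises the barrier, counted from the separated molecules, by 5.0 kcal/mol.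

The continuum models come last. Going from the gas phase to a conductor-like polarizable continuum model of acetonitrile at B3LYP-D3(BJ)/def2-SVP, in electronic energy, raises the barrier, counted from the separated molecules, by 1.1 kcal/mol, and going from the gas phase to the SMD (solvation model based on density) continuum model of acetonitrile at B3LYP-D3(BJ)/def2-SVP, in electronic energy, moves the barrier, counted from the separated molecules, by 0.0 kcal/mol, which counts as about the same. Going from the gas phase to a conductor-like polarizable continuum model of toluene at B3LYP-D3(BJ)/def2-SVP, in electronic energy, moves the barrier, counted from the separated molecules, by 0.6 kcal/mol, which counts as about the same, and going from the gas phase to the SMD (solvation model based on density) continuum model of toluene at B3LYP-D3(BJ)/def2-SVP, in electronic energy, moves the barrier, counted from the separated molecules, by 0.0 kcal/mol, which counts as about the same.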